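In `C/[CH:7]=[CH:3]/[CH2:4][SiH2:8]c1ccncc1>>C[C@@H:7]([CH:3]=[CH2:4])[SiH2:8]c1ccncc1`, the bond Si8-C7 forms and the bond Si8-C4 breaks. In the same step C4-C3 rises to a double bond and C3-C7 drops to a single bond. As drawn, from left to right, this step is a 1,3-silyl shift of an allylsilane. Silicon starts on the methylene end C4 and arrives at C7, the carbon that bears the methyl group. The ring on Si8 stays as drawn, and two hydrogens stay on silicon.

How high is the climb from the reactant to the saddle point that lies between these two structures? For any such number, barriers are counted from the reactant at its lowest located minimum; unless something else is named they are given in electronic energy, in the gas phase, at ωB97M-V/def2-TZVP//B3LYP-D3(BJ)/def2-SVP. In the calculation, the step faces a barrier in electronic energy above the reactant at its lowest located minimum at ωB97M-V/def2-TZVP//B3LYP-D3(BJ)/def2-SVP in the gas phase that comes to 46.0 kcal/mol.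

Does that figure stay put when the kind of energy changes, starting from the bare electronic energy? Next in line stands a barrier in electronic energy with zero-point energy above the reactant at its lowest located minimum at ωB97M-V/def2-TZVP//B3LYP-D3(BJ)/def2-SVP in the gas phase that comes to 45.1 kcal/mol. Going from electronic energy to electronic energy with zero-point energy at B3LYP-D3(BJ)/def2-SVP in the gas phase moves the barrier, counted from the reactant at its lowest located minimum, by 0.9 kcal/mol, which counts as about the same. The enthalpy scale has a barrier in enthalpy above the reactant at its lowest located minimum at ωB97M-V/def2-TZVP//B3LYP-D3(BJ)/def2-SVP in the gas phase that comes to 44.6 kcal/mol. Going from electronic energy to enthalpy at B3LYP-D3(BJ)/def2-SVP in the gas phase lowers the barrier, counted from the reactant at its lowest located minimum, by 1.4 kcal/mol. The free energy of activation is the gap in Gibbs energy between the saddle point and the reactant, with thermal and vibrational terms included on both sides. On the free-energy scale the step faces a barrier in free energy (harmonic, 1 atm) above the reactant at its lowest located minimum at ωB97M-V/def2-TZVP//B3LYP-D3(BJ)/def2-SVP in the gas phase that comes to 46.4 kcal/mol. The other standard state brings a barrier in free energy (harmonic, 1 M) above the reactant at its lowest located minimum at ωB97M-V/def2-TZVP//B3LYP-D3(BJ)/def2-SVP in the gas phase that comes to 46.4 kcal/mol. With the treatment of low modes changed, the calculation reports a barrier in free energy (low modes after Grimme, 1 atm) above the reactant at its lowest located minimum at ωB97M-V/def2-TZVP//B3LYP-D3(BJ)/def2-SVP in the gas phase that comes to 45.8 kcal/mol. That treatment, in the other standard state, yields a barrier in free energy (low modes after Grimme, 1 M) above the reactant at its lowest located minimum at ωB97M-V/def2-TZVP//B3LYP-D3(BJ)/def2-SVP in the gas phase that comes to 45.8 kcal/mol.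

What happens when the geometries stay as they are and other levels take over the energy? With the saddle point and the minima on both sides kept as optimised at B3LYP-D3(BJ)/def2-SVP, the barrier in electronic energy above the reactant at its lowest located minimum in the gas phase comes to 48.8 kcal/mol at B3LYP-D3(BJ)/def2-SVP, 45.9 kcal/mol at M06-2X/6-31G(d), 45.4 kcal/mol at PBE0-D3(BJ)/def2-SVP, 47.2 kcal/mol at ωB97X-D/def2-TZVP and 46.0 kcal/mol at ωB97M-V/def2-TZVP. On the same structures, set against B3LYP-D3(BJ)/def2-SVP, M06-2X/6-31G(d)//B3LYP-D3(BJ)/def2-SVP lowers the barrier, counted from the reactant at its lowest located minimum, by 2.9 kcal/mol, both in electronic energy in the gas phase. Likewise, set against B3LYP-D3(BJ)/def2-SVP, PBE0-D3(BJ)/def2-SVP//B3LYP-D3(BJ)/def2-SVP lowers the barrier, counted from the reactant at its lowest located minimum, by 3.4 kcal/mol, both in electronic energy in the gas phase. And finally, set against B3LYP-D3(BJ)/def2-SVP, ωB97X-D/def2-TZVP//B3LYP-D3(BJ)/def2-SVP lowers the barrier, counted from the reactant at its lowest located minimum, by 1.6 kcal/mol, both in electronic energy in the gas phase.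

Where does the step lead once the saddle point is passed? The step shows a 3.4 kcal/mol reaction energy in electronic energy between the minima at the two ends of the path at B3LYP-D3(BJ)/def2-SVP in the gas phase. It likewise shows a 3.0 kcal/mol reaction energy in electronic energy between the minima at the two ends of the path at ωB97M-V/def2-TZVP//B3LYP-D3(BJ)/def2-SVP in the gas phase.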